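`Br[C:3]([CH:6]=[CH2:2])=[CH2:1].c1coc(C[CH:5]=[O:7])c1`

Start with what stays the same in both reactions. The aldehyde `[O:7]=[CH:5]Cc1ccco1` is the partner each time, and its C5-O7 double bond adds across the two ends of a diene, C1 and C2. Here is the bromo reaction as drawn: `Br[C:3]([CH:6]=[CH2:2])=[CH2:1].c1coc(C[CH:5]=[O:7])c1>>Br[C:3]1=[CH:6][CH2:2][C@@H:5](Cc2ccco2)[O:7][CH2:1]1`. What can you read off it? You can name every bond that changes. C2-C5 forms, and C1-O7 forms. C5-O7 drops to a single bond, C2-C6 and C3-C1 drop to single bonds, and C6-C3 rises to a double bond. The reacting atoms form a ring of six atoms at the transition state, exo in both reactions.

So what changes? One group, the group on C3. The bromo member has bromine there, `[CH2:2]=[CH:6][C:3](=[CH2:1])Br`, and the formyl member has a formyl group there, `[CH2:2]=[CH:6][C:3](=[CH2:1])C=O`. C3 takes part in neither new bond. It stands next to C1, an atom that gains a bond, and C6 lies between it and C2. Two questions are open now. What happens to the barrier? And what happens at each end of the diene?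

Take the barrier. One convention comes in here: unless the sentence names something else, read every energy as electronic energy at ωB97M-V/def2-TZVP on geometries from B3LYP-D3(BJ)/def2-SVP in the gas phase and every barrier as measured from the separated molecules. In the calculation, from the bromo member to the formyl member the barrier in electronic energy above the separated molecules at ωB97M-V/def2-TZVP//B3LYP-D3(BJ)/def2-SVP in the gas phase goes down by 4.6 kcal/mol, from 25.5 kcal/mol to 20.9 kcal/mol.

Now put the two transition states side by side, and you judge what you see. A word on terms: by bond order is meant the Wiberg bond order in the IAO basis, by charge the IAO charge, at B3LYP-D3(BJ)/def2-SVP. The group stands next to C1. The bond to ask about now is C1-O7. What does the optimised structure give? There, C1-O7 at the transition state of the formyl member, 1.95 Å, is shorter than that bond at the transition state of the bromo member, 2.02 Å. And what does the atom C1 itself carry? The charge on C1 at the transition state of the formyl member, -0.10 e, is more positive than that at the transition state of the bromo member, -0.13 e. Move to the other end of the diene, to the bond at C2. In the calculation, C2-C5 at the transition state of the bromo member, 2.06 Å, is shorter than that bond at the transition state of the formyl member, 2.14 Å.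

How do the two new bonds stand against each other in the formyl member? C1-O7 and C2-C5 are about equally far along at the transition state of the formyl member. Where on the path does the saddle point lie? The transition state is central in both members. What about the remaining reacting atoms? The two members are about the same in the charge on C2, the charge on C5 and the charge on O7, all at the transition state. Then look at the finished ring, where you find that the reaction energy in electronic energy between the separate, relaxed molecules of the two sides at ωB97M-V/def2-TZVP//B3LYP-D3(BJ)/def2-SVP in the gas phase for the formyl member, -33.6 kcal/mol, is lower than that for the bromo member, -30.7 kcal/mol.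

Does the barrier go along with the C2-C5 distance at the transition state?

In this pair the lower barrier in electronic energy above the separated molecules at ωB97M-V/def2-TZVP//B3LYP-D3(BJ)/def2-SVP in the gas phase goes with the longer C2-C5 distance at the transition state.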